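`C/[CH:5]=[CH:7]/[CH:4]=[CH2:9].C[C:8]([N+](=O)[O-])=[CH2:1]`

Two new bonds have to be made here: C9-C8 forms and C5-C1 forms. Nothing is broken outright. Inside the diene, C9-C4 drops to a single bond and C7-C5 drops to a single bond, while C4-C7 rises to a double bond. In the nitroalkene, C8-C1 drops to a single bond.

The diene is `[CH2:9]=[CH:4]/[CH:7]=[CH:5]/C`, and its two ends are different: C5 carries a methyl group, C9 is a plain methylene end. The partner is `[CH2:1]=[C:8](C)[N+](=O)[O-]`. Its C8 carries both a methyl group and the nitro group, and its C1 is again a methylene end. In this pairing the methylene end of each molecule meets the substituted end of the other. The product is the cyclohexene `C[C@H:5]1[CH:7]=[CH:4][CH2:9][C@@:8](C)([N+](=O)[O-])[CH2:1]1`, with the ring methyl on C5 and the nitro-bearing carbon C8 separated by C1. At the saddle point the reacting atoms form a ring of six atoms, and the approach is endo.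

As somebody who reads such numbers in papers and rarely makes them, I want to know two things. How high is the barrier for this step? And how does that number depend on the level that is quoted with it? The saddle point and the minima on both sides were optimised only once; every other level is a single point on those structures. A word on bookkeeping comes before any number: energies are given in electronic energy at B3LYP-D3(BJ)/def2-SVP in the gas phase, unless something else is named, and a barrier is counted from the separated molecules.

On its own structures the calculation gives a barrier of 10.6 kcal/mol in electronic energy above the separated molecules at B3LYP-D3(BJ)/def2-SVP in the gas phase. The energy of the whole step is a reaction energy in electronic energy between the separate, relaxed molecules of the two sides at B3LYP-D3(BJ)/def2-SVP in the gas phase that comes to -45.6 kcal/mol.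

What does the dispersion term contribute to that barrier? Here, at B3LYP-D3(BJ)/def2-SVP, in electronic energy, the D3(BJ) dispersion term lowers the barrier, counted from the separated molecules, by 10.9 kcal/mol. With that term left out and the basis set kept, the result is a barrier of 21.5 kcal/mol in electronic energy above the separated molecules at B3LYP/def2-SVP//B3LYP-D3(BJ)/def2-SVP in the gas phase. With the other small basis set, the step shows a barrier of 21.3 kcal/mol in electronic energy above the separated molecules at B3LYP/6-31G(d)//B3LYP-D3(BJ)/def2-SVP in the gas phase. Against the starting level, in electronic energy in the gas phase, the change from B3LYP-D3(BJ)/def2-SVP to B3LYP/6-31G(d)//B3LYP-D3(BJ)/def2-SVP raises the barrier, counted from the separated molecules, by 10.7 kcal/mol.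

Next in line is a level that keeps this last basis set, and it yields a barrier of 12.4 kcal/mol in electronic energy above the separated molecules at M06-2X/6-31G(d)//B3LYP-D3(BJ)/def2-SVP in the gas phase. For this one, in electronic energy in the gas phase, the change from B3LYP-D3(BJ)/def2-SVP to M06-2X/6-31G(d)//B3LYP-D3(BJ)/def2-SVP raises the barrier, counted from the separated molecules, by 1.8 kcal/mol. Its energy for the whole step is a reaction energy in electronic energy between the separate, relaxed molecules of the two sides at M06-2X/6-31G(d)//B3LYP-D3(BJ)/def2-SVP in the gas phase that comes to -52.1 kcal/mol.

Two levels with the triple-zeta basis set remain. For one of them, in electronic energy in the gas phase, the change from B3LYP-D3(BJ)/def2-SVP to PBE0-D3(BJ)/def2-TZVP//B3LYP-D3(BJ)/def2-SVP raises the barrier, counted from the separated molecules, by 1.6 kcal/mol. For the other, in electronic energy in the gas phase, the change from B3LYP-D3(BJ)/def2-SVP to ωB97X-D/def2-TZVP//B3LYP-D3(BJ)/def2-SVP raises the barrier, counted from the separated molecules, by 8.0 kcal/mol.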